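Take the drawing as it stands: `CS(=O)(=O)[N:7]=[N+:5]=[N-:9].COCC[C:2]#[CH:4]>>COCC[c:2]1[n:7](S(C)(=O)=O)[n:5][n:9][cH:4]1`. On the azide, N7 carries the methanesulfonyl group, N5 stands in the middle of the chain of three nitrogens, and N9 is the bare end. On the alkyne, C2 carries the chain that ends in a methoxy group, and C4 carries a single hydrogen. Two bonds form, N7-C2 and N9-C4, so a ring closes. The sulfonyl group and the chain end up on neighbouring ring atoms, N7 and C2. The product ring holds five atoms: three nitrogens and two carbons.

The step drawn here, read from left to right, is a 1,3-dipolar cycloaddition of an azide to an alkyne.

What has to be known before anyone quotes a barrier for this step? How high is it, counted from what, and at which level? Does the figure stay put once the zero or the level changes?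

Unless something else is named, barriers are counted from the separated molecules and given in electronic energy, in the gas phase, at ωB97M-V/def2-TZVP//B3LYP-D3(BJ)/def2-SVP. The calculation finds a 19.1 kcal/mol barrier at ωB97M-V/def2-TZVP//B3LYP-D3(BJ)/def2-SVP in the gas phase, in electronic energy, above the separated molecules.

A careful reader asks next what that zero stands for. Separated molecules are one starting point; the minimum at the reactant end of the path, the complex of the two partners, is a starting point of its own. The same saddle point carries a 24.3 kcal/mol barrier at ωB97M-V/def2-TZVP//B3LYP-D3(BJ)/def2-SVP in the gas phase, in electronic energy, above the complex of the two partners. How far apart do the two zeros lie on the level of the geometries themselves? Counted from the complex of the two partners the barrier in electronic energy at B3LYP-D3(BJ)/def2-SVP in the gas phase is 10.7 kcal/mol higher than counted from the separated molecules. The depth of the complex is no sharp number here: in a double-zeta basis close partners borrow each other's basis functions, and that lowers both the complex and the transition state by a few kcal/mol against the separated molecules.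

What happens when one fixed set of structures is handed to other levels? On the geometries optimised at B3LYP-D3(BJ)/def2-SVP, the saddle point's and those of the minima on both sides, the barrier in electronic energy above the separated molecules in the gas phase comes to 9.8 kcal/mol at B3LYP-D3(BJ)/def2-SVP, 10.4 kcal/mol at PBE0-D3(BJ)/def2-SVP, 16.4 kcal/mol at PBE0-D3(BJ)/def2-TZVP, 14.7 kcal/mol at ωB97X-D/def2-SVP and 19.1 kcal/mol at ωB97M-V/def2-TZVP. Three comparisons remain to be made, and each needs its own figure. In the first, from B3LYP-D3(BJ)/def2-SVP to PBE0-D3(BJ)/def2-SVP//B3LYP-D3(BJ)/def2-SVP the barrier, counted from the separated molecules, moves by 0.6 kcal/mol: the two values count as about the same; both barriers are in electronic energy in the gas phase. In the second, from B3LYP-D3(BJ)/def2-SVP to PBE0-D3(BJ)/def2-TZVP//B3LYP-D3(BJ)/def2-SVP the barrier, counted from the separated molecules, rises by 6.6 kcal/mol; both barriers are in electronic energy in the gas phase. In the third, from B3LYP-D3(BJ)/def2-SVP to ωB97X-D/def2-SVP//B3LYP-D3(BJ)/def2-SVP the barrier, counted from the separated molecules, rises by 4.9 kcal/mol; both barriers are in electronic energy in the gas phase.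

What is left to ask is where the step leads. The path shows a reaction energy of -59.8 kcal/mol at B3LYP-D3(BJ)/def2-SVP in the gas phase, in electronic energy, between the minima at the two ends of the path. The step has a reaction energy of -61.2 kcal/mol at ωB97M-V/def2-TZVP//B3LYP-D3(BJ)/def2-SVP in the gas phase, in electronic energy, between the minima at the two ends of the path.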